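`C1CO[B:2]([CH3:7])O1.C1COC([C:6](=[O:1])[OH:3])O1`

The bonds to be made are B2-O1 and C7-H3, and the bonds to be broken are B2-C7 and H3-O3, in `C1CO[B:2]([CH3:7])O1.C1COC([C:6](=[O:1])[OH:3])O1>>[CH4:7].C1COC([C:6]([O:1][B:2]2OCCO2)=[O:3])O1`. As drawn, from left to right, this step is a protonolysis of a carbon-boron bond by a carboxylic acid through a six-membered ring.

What do the structures themselves settle? B2 stands in a five-membered ring with two oxygens and carries the methyl carbon C7. The acid carbon C6 carries O1 as its carbonyl oxygen and O3 with the hydrogen H3. Reading across the arrow, H3 ends on C7 as methane, and B2 ends on O1. The oxygen that takes the boron is therefore the one drawn double to C6, and the oxygen that gives up H3 is the other one. On the product side C6-O1 drops to a single bond and O3-C6 rises to a double bond.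

At the saddle point the reacting atoms form a ring of six atoms. That saddle point and the minima on both sides were optimised at B3LYP-D3(BJ)/def2-SVP, and each further level is a single point on those structures. What remains open? How far does the barrier differ from level to level, and in which direction? How far does the reaction energy differ?

Energies are given in electronic energy at B3LYP-D3(BJ)/def2-SVP in the gas phase and a barrier is counted from the separated molecules, unless something else is named.

Each shift needs its own check. In the calculation, from B3LYP-D3(BJ)/def2-SVP to B3LYP/6-31G(d)//B3LYP-D3(BJ)/def2-SVP the barrier, counted from the separated molecules, rises by 9.3 kcal/mol; both barriers are in electronic energy in the gas phase. What about the next level? From B3LYP-D3(BJ)/def2-SVP to ωB97M-V/def2-TZVP//B3LYP-D3(BJ)/def2-SVP the barrier, counted from the separated molecules, rises by 3.9 kcal/mol; both barriers are in electronic energy in the gas phase. And the third? From B3LYP-D3(BJ)/def2-SVP to ωB97X-D/def2-TZVP//B3LYP-D3(BJ)/def2-SVP the barrier, counted from the separated molecules, rises by 6.6 kcal/mol; both barriers are in electronic energy in the gas phase.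

A shift alone leaves the barrier itself unstated, and a sceptic wants that as well. First stands a 22.5 kcal/mol barrier at B3LYP-D3(BJ)/def2-SVP in the gas phase, in electronic energy, above the separated molecules. Taking the levels in the same order, the calculation brings a 31.8 kcal/mol barrier at B3LYP/6-31G(d)//B3LYP-D3(BJ)/def2-SVP in the gas phase, in electronic energy, above the separated molecules. Next stands a 26.4 kcal/mol barrier at ωB97M-V/def2-TZVP//B3LYP-D3(BJ)/def2-SVP in the gas phase, in electronic energy, above the separated molecules. The third entry is a 29.1 kcal/mol barrier at ωB97X-D/def2-TZVP//B3LYP-D3(BJ)/def2-SVP in the gas phase, in electronic energy, above the separated molecules.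

What separates the two ends of the step? The optimised minima give a reaction energy of -20.9 kcal/mol at B3LYP-D3(BJ)/def2-SVP in the gas phase, in electronic energy, between the separate, relaxed molecules of the two sides. The same minima then give a reaction energy of -23.6 kcal/mol at B3LYP/6-31G(d)//B3LYP-D3(BJ)/def2-SVP in the gas phase, in electronic energy, between the separate, relaxed molecules of the two sides. Next stands a reaction energy of -18.8 kcal/mol at ωB97M-V/def2-TZVP//B3LYP-D3(BJ)/def2-SVP in the gas phase, in electronic energy, between the separate, relaxed molecules of the two sides. The third entry is a reaction energy of -17.9 kcal/mol at ωB97X-D/def2-TZVP//B3LYP-D3(BJ)/def2-SVP in the gas phase, in electronic energy, between the separate, relaxed molecules of the two sides.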